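`c1ccc([N+:5](=[CH2:6])[O-:7])cc1.N#C[C:4](C#N)=[CH2:8]`

Good morning, let's go to the board. Two bonds have to be made: C6-C8 and O7-C4. Nothing has to break outright. C6-N5 drops to a single bond, and C8-C4 drops to a single bond. N5-O7 is drawn single on both sides, so the drawing alone tells you nothing about it.

Take one member and follow the labels around: `c1ccc([N+:5](=[CH2:6])[O-:7])cc1.N#C[C:4](C#N)=[CH2:8]>>N#C[C:4]1(C#N)[O:7][N:5](c2ccccc2)[CH2:6][CH2:8]1`. C6 is the methylene end on N5, and O7 is the oxygen on N5. In `[CH2:8]=[C:4](C#N)C#N`, C8 is the methylene end and C4 is the carbon with the two cyano groups. At the transition state C6, N5, O7, C4 and C8 form a ring of five atoms, and the product `N#CC1(C#N)CCN(c2ccccc2)O1` keeps that ring.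

What changes from member to member? Only the group on N5. The partner with the two cyano groups stays the same in all six. The varied group sits directly on a reacting atom, outside the new ring.

How do the six sort as drawn? The phenyl member `[CH2:6]=[N+:5]([O-:7])c1ccccc1` and the cyclopropyl member `[CH2:6]=[N+:5]([O-:7])C1CC1` join N5 through a ring carbon. The ethyl member `[CH2:6]=[N+:5]([O-:7])CC`, the allyl member `C=CC[N+:5](=[CH2:6])[O-:7]` and the (methoxycarbonyl)methyl member `[CH2:6]=[N+:5]([O-:7])CC(=O)OC` join it through a methylene. In the allyl member that methylene carries a carbon-carbon double bond, and in the (methoxycarbonyl)methyl member it carries the ester group. The tert-butyl member `[CH2:6]=[N+:5]([O-:7])C(C)(C)C` joins N5 through a carbon that bears three methyl groups.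

That leaves you with three open questions. How high is the barrier for each member? How far have the two new bonds come at the transition state? And what else changes along with the barrier?

Start with the climb. What follows is electronic energy at ωB97M-V/def2-TZVP on geometries from B3LYP-D3(BJ)/def2-SVP in the gas phase wherever nothing else is named, with each barrier counted from the separated molecules. In the calculation, in rising order of the barrier in electronic energy above the separated molecules at ωB97M-V/def2-TZVP//B3LYP-D3(BJ)/def2-SVP in the gas phase: the phenyl member, 1.5 kcal/mol, and the (methoxycarbonyl)methyl member, 1.9 kcal/mol, about the same; the tert-butyl member, 3.6 kcal/mol, and the cyclopropyl member, 3.8 kcal/mol, and the allyl member, 4.0 kcal/mol, and the ethyl member, 4.2 kcal/mol, about the same. Across the six members, the spread is a range of 2.7 kcal/mol between the lowest and the highest value of the barrier in electronic energy above the separated molecules at ωB97M-V/def2-TZVP//B3LYP-D3(BJ)/def2-SVP in the gas phase in the series.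

Now the new bonds. The bond orders are of Wiberg's kind, in the IAO basis and the charges are IAO charges, at B3LYP-D3(BJ)/def2-SVP. The transition state is early in all six members.

Which of the two has come further? At the transition state of the phenyl member, C6-C8 is further along than O7-C4. In numbers, C6-C8 stands at 41% of its change in bond order at the transition state of the phenyl member, and O7-C4 stands at 15% of its change in bond order. The ester group comes next: C6-C8 stands at 47% of its change in bond order at the transition state of the (methoxycarbonyl)methyl member, and O7-C4 stands at 19% of its change in bond order. Go back to a ring carbon on N5, and you find that C6-C8 stands at 46% of its change in bond order at the transition state of the cyclopropyl member, and O7-C4 stands at 14% of its change in bond order.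

What about the distances at that point? In rising order of the length of C6-C8 at the transition state: the cyclopropyl member, 2.02 Å, and the (methoxycarbonyl)methyl member, 2.03 Å, and the allyl member, 2.03 Å, and the tert-butyl member, 2.03 Å, and the ethyl member, 2.04 Å, about the same; the phenyl member, 2.08 Å. On the other new bond, the optimised structures have an O7-C4 distance of 2.53 Å at the transition state of the cyclopropyl member and an O7-C4 distance of 2.41 Å at the transition state of the allyl member.

Now back to energy, this time for the whole step, from the separate molecules to the finished ring. Across the six, in rising order of the reaction energy in electronic energy between the separate, relaxed molecules of the two sides at ωB97M-V/def2-TZVP//B3LYP-D3(BJ)/def2-SVP in the gas phase: the phenyl member, -32.5 kcal/mol, and the (methoxycarbonyl)methyl member, -31.8 kcal/mol, about the same; the allyl member, -30.3 kcal/mol, and the cyclopropyl member, -30.0 kcal/mol, and the ethyl member, -29.4 kcal/mol, and the tert-butyl member, -29.4 kcal/mol, about the same.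

Does the reaction energy go along with the barrier here?

Among the six members, in every pair that differs in both, the lower barrier in electronic energy above the separated molecules at ωB97M-V/def2-TZVP//B3LYP-D3(BJ)/def2-SVP in the gas phase goes with the lower reaction energy between the separate, relaxed molecules of the two sides.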